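Start with the groups on the reacting atoms, and keep this drawing in front of you: `[CH:6]#[N+:9][NH-:4].C=CC[CH:5]=[CH2:8]>>C=CC[C@@H:5]1[NH:4][N:9]=[CH:6][CH2:8]1`. The step drawn here, read from left to right, is a 1,3-dipolar cycloaddition of a nitrile imine to an alkene. What sits at those atoms? In the nitrile imine, C6 carries one hydrogen and is triply bonded to N9, which bears the formal positive charge; N4, joined to N9, carries one hydrogen and the formal negative charge. The other molecule is a diene, and the double bond that reacts joins C8, a methylene end, to C5, which carries one hydrogen and an allyl group. Which bonds change? Two bonds form, C6-C8 and N4-C5, and the product's ring runs C5, N4, N9, C6, C8. C8-C5 drops to a single bond, and C6-N9 is drawn there as a double bond. One level serves throughout, B3LYP-D3(BJ)/def2-SVP, and the energies are electronic; nothing was optimised in a solvent model: the gas-phase geometries are kept, and the energy in such a model is computed on them as they are; barriers are heights above the separated molecules. This step's barrier stands at 4.8 kcal/mol in the gas phase and at 6.0 kcal/mol in a conductor-like polarizable continuum model of toluene; the shift with the change of medium is +1.2 kcal/mol. Taking the 217 counted steps of the class together, the median of the shifts is +1.2 kcal/mol, and +0.8 kcal/mol to +1.7 kcal/mol is the span of eight in ten; this step, itself counted, lies within that span. When a further step of the class is taken up, the estimate of the barrier in the conductor-like model of toluene is the value in the gas phase plus 1.2 kcal/mol, plus or minus 0.5 kcal/mol (so far does the span reach from its median); the margin is on the shift alone, not on how true the continuum model is. For the step at hand, 4.8 kcal/mol plus 1.2 kcal/mol gives 6.0 kcal/mol, the very value computed in the conductor-like model of toluene, to the tenth; with nothing added the gap would be 1.2 kcal/mol.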